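Look at the starting ring `C=[C:2]1C[CH:8]=[C:7](O)[O:3]1` with me and read off what sits where. It is a five-membered ring. C2 is a ring carbon that carries an exocyclic methylene group, and it is bonded to the ring oxygen O3. O3 is bonded in turn to C7, which carries a hydroxyl group and is drawn with a double bond to C8. A ring methylene group links C8 to C2. Now look at the product `C=[C:2]1C[CH:8]1[C:7](O)=[O:3]`. There C2, that methylene carbon and C8 make a three-membered ring, the exocyclic methylene group still sits on C2, and C7 hangs on C8 as a carboxylic acid group.

Which bonds must change? C2-O3 breaks. C2-C8 forms. C7-O3 rises to a double bond, and C7-C8 drops to a single bond. At the transition state the reacting atoms C2, O3, C7 and C8 form a ring of four atoms.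

What would you say about this from the drawings alone? A forecaster who saw only the structures reasoned that C2 has to shift from oxygen to carbon across the enol unit, a move it thought to be costly. It reasoned that the methylene group on C2 should help C2 to let go of O3, which is probably mistaken, since that group makes C2 vinylic and a vinylic C-O bond is usually harder to break. It expected O3 to turn into a carbonyl oxygen as its bond to C2 stretches, and it expected electron density to be pushed toward C8. The forecaster concluded that the cleavage would come first and the closure of the new bond would follow in a second stage of its own. It judged that making a carboxylic acid should pay for the small ring, so it expected a central transition state. The forecaster thought that the cleavage of a strong bond would make the barrier high, and it expected the groups at both ends to temper that.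

Now walk the path. Two conventions come with it: barriers are counted from the minimum at the reactant end of the path; unless something else is named they are given in electronic energy, in the gas phase, at B3LYP-D3(BJ)/def2-SVP; and the charges are IAO charges and the bond orders are of Wiberg's kind, in the IAO basis.

Watch the two bonds at C2 on the way up: at 23% of the stretch of the path in which the bonds change the electronic energy at B3LYP-D3(BJ)/def2-SVP in the gas phase is 36.8 kcal/mol above the minimum at the reactant end of the path, with C2-C8 at 2.23 Å (bond order 0.04), C2-O3 at 1.83 Å (0.70). Where is the top? The climb comes out as a 57.8 kcal/mol barrier in electronic energy above the minimum at the reactant end of the path at B3LYP-D3(BJ)/def2-SVP in the gas phase. With the second functional on the same geometry you get a 60.1 kcal/mol barrier in electronic energy above the minimum at the reactant end of the path at ωB97M-V/def2-TZVP//B3LYP-D3(BJ)/def2-SVP in the gas phase. On the height, then: the blind forecast of 40.0 kcal/mol for the barrier in electronic energy above the minimum at the reactant end of the path at B3LYP-D3(BJ)/def2-SVP in the gas phase came out 17.8 kcal/mol too low.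

How does the top sit among the bond changes? The blind forecast that the transition state would be central holds: judged by how far the bond changes have come, the transition state is central. Turning to the sequence of the two bonds at C2, the forecast that C2-O3 would change before C2-C8 along the path holds: along the path C2-O3 changes before C2-C8. And for the shape of the path as a whole, the forecast that the path would run in two stages does not hold: the path runs in one stage.

Finally, go to the product end and look at the three-membered ring and at the distance from C2 to the departed oxygen: at 99% of the stretch of the path in which the bonds change the electronic energy at B3LYP-D3(BJ)/def2-SVP in the gas phase is 21.5 kcal/mol above the minimum at the reactant end of the path, with C2-C8 at 1.67 Å (bond order 0.86), C2-O3 at 2.51 Å (0.02).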